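Given the reaction `Fc1cccc([C:5]#[N+:9][O-:2])c1.[CH:6]#[CH:4]>>Fc1cccc(-[c:5]2[n:9][o:2][cH:4][cH:6]2)c1`, how high is the barrier, how long are the two forming bonds at the transition state, and where on the path does the saddle point lie?

All the forecaster could see were the structures, the bonds that change, the level and the medium; it could see no number of the calculation. As drawn, from left to right, this step is a 1,3-dipolar cycloaddition of a nitrile oxide to an alkyne. Partner A is `[O-:2][N+:9]#[C:5]c1cccc(F)c1`, which bears O2, C5 and N9, and partner B is `[CH:6]#[CH:4]`, which bears C4 and C6. In partner A, C5 bears the benzene ring and is triply bonded to N9, and N9 carries O2, with a formal positive charge on N9 and a formal negative charge on O2. The fluorine sits meta to C5 on the benzene ring. Partner B is a bare carbon-carbon triple bond between C4 and C6, with one hydrogen on each carbon. Two bonds must form, C5-C6 and O2-C4, and they close a five-membered ring of C5, N9, O2, C4 and C6 that keeps the benzene ring on C5.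

The forecaster reasoned that bending the linear dipole and the alkyne would be the main expense of the climb. It judged that only a weak complex would serve as the reference point for the barrier. The forecaster reasoned that the terminal carbon of the dipole would have the larger orbital lobe, and that C5-C6 would therefore be somewhat shorter than O2-C4 at the transition state. Both forming bonds were expected to be still long. The forecaster reasoned that the strongly exothermic ring closure would place the transition state early.

Now the calculation. The path has a single stage, and its saddle point carries a single imaginary frequency of 438i cm-1.

At the carbon end of the new ring the path shows C5-C6 at 1.44 Å at the product end of the path and C5-C6 at 2.22 Å at the transition state. The forecast of 2.20 Å for C5-C6 was 0.02 Å too short, which counts as a hit.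

At the oxygen end the path shows O2-C4 at 1.34 Å at the product end of the path and O2-C4 at 2.35 Å at the transition state. The forecast of 2.38 Å for O2-C4 was 0.03 Å too long, which counts as a hit.

How far have the bonds come at the saddle point? Bond orders are Wiberg bond orders in the IAO basis and charges are IAO charges, at B3LYP-D3(BJ)/def2-SVP. The two new links carry a C5-C6 bond order of 0.27 at the transition state and an O2-C4 bond order of 0.20. The bonds already present in the two partners stand at an N9-O2 bond order of 1.43, a C5-N9 bond order of 2.08 and a C6-C4 bond order of 2.69. C5-C6 has covered 22% of the way to its product bond order, and O2-C4 has covered 16% of the way to its product bond order. The two forming bonds have made 19% of their change in bond order on average. The same structure has a synchronicity of 0.86 at the transition state. The blind forecast that the transition state would be early holds: the saddle point is early.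

The energies remain. For these, here the level is M06-2X/def2-TZVP//B3LYP-D3(BJ)/def2-SVP in the gas phase, energies are told in free energy (harmonic, 1 M) and a barrier is measured from the complex of the two partners, save where something else is named. The two ends of the path are separated by a reaction energy of -69.8 kcal/mol between the minima at the two ends of the path, in free energy (harmonic, 1 M) at M06-2X/def2-TZVP//B3LYP-D3(BJ)/def2-SVP in the gas phase. Splitting the climb into its parts, the 16.8 kcal/mol of electronic energy to distort partner A, the 4.6 kcal/mol of electronic energy to distort partner B and the electronic interaction energy of -11.1 kcal/mol between them add up to the barrier of 10.3 kcal/mol in electronic energy above the separated molecules at B3LYP-D3(BJ)/def2-SVP in the gas phase. For the height of the step, the calculation arrives at a barrier of 23.2 kcal/mol above the complex of the two partners, in free energy (harmonic, 1 M) at M06-2X/def2-TZVP//B3LYP-D3(BJ)/def2-SVP in the gas phase. The blind forecast of 19.0 kcal/mol for the barrier in free energy (harmonic, 1 M) above the complex of the two partners at M06-2X/def2-TZVP//B3LYP-D3(BJ)/def2-SVP in the gas phase was 4.2 kcal/mol too low.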